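Three bonds to hydrogen have to be dealt with in `CC[C:8]1=[CH:9][CH2:5]S[CH2:6]1>>CC[c:8]1[cH:9][cH:5]s[cH:6]1.[H][H]`: H5-H6 has to be made, and H5-C5 and C6-H6 have to be broken. As drawn, from left to right, this step is a loss of dihydrogen from a five-membered ring (a 1,4-elimination across the ring).

The reactant `CC[C:8]1=[CH:9][CH2:5]S[CH2:6]1` is a five-membered ring of four carbons and one sulfur, and going round it the atoms run C8, C9, C5, sulfur, C6 and back to C8. C8 and C9 share the one carbon-carbon double bond of the ring. C8 carries an ethyl group, the one substituent on the ring, and has no hydrogen of its own. C9 carries one hydrogen, which stays where it is. C5 and C6 are methylene carbons, each bonded to the sulfur on one side and to a carbon of the double bond on the other. Each has two hydrogens: H5 on C5 and H6 on C6 are the two that leave, and the second hydrogen stays on each carbon. H5 and H6 start on carbons that are not bonded to each other, with the sulfur between them. No atom in the molecule bears a formal charge.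

H5 and H6 end up bonded to each other in dihydrogen, `[H][H]`. The ring keeps all five of its atoms, and the sulfur keeps both its bonds to carbon. C9-C8 drops to a single bond, while C5-C9 rises to a double bond and C8-C6 rises to a double bond. The ring product `CC[c:8]1[cH:9][cH:5]s[cH:6]1` is a thiophene with the ethyl group on C8, and C5 and C6 now each bear one hydrogen.

The geometries come from B3LYP-D3(BJ)/def2-SVP; the barriers, electronic energies in the gas phase, count from the reactant at its lowest located minimum. This step's barrier reads 60.9 kcal/mol at B3LYP-D3(BJ)/def2-SVP and 60.9 kcal/mol at B3LYP-D3(BJ)/def2-TZVP, a move by 0.0 kcal/mol. The 149 steps of its class computed alike show +0.9 kcal/mol in the median for that change, eight of ten between +0.3 kcal/mol and +1.7 kcal/mol: this step lies under the lower end of that span. In eight of ten or more of these steps the class's median, added to the barrier at B3LYP-D3(BJ)/def2-SVP, gave the barrier at B3LYP-D3(BJ)/def2-TZVP to within 0.8 kcal/mol: on a next step of the class computed alike allow for that much. Held against this step: the sum, 61.8 kcal/mol, lies 0.9 kcal/mol from the barrier at B3LYP-D3(BJ)/def2-TZVP, 60.9 kcal/mol: outside the allowance.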